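The question is which bonds change in each of the two computed steps of the chain that begins with `C/[C:2]([OH:8])=[C:9](/CO)[O:6][C:3](=O)O`, what each saddle point looks like, and what energies the calculations attach to this road.

In step 1 C2-C3 forms and C3-O6 breaks. What this leaves behind can be read off the drawings. With labels the reactant is `C/[C:2]([OH:8])=[C:9](/CO)[O:6][C:3](=O)O`. C2 and C9 are the two carbons of a double bond. C2 carries a methyl group and a hydroxyl group. C9 carries a hydroxymethyl group and the oxygen O6. O6 is a bridge: on its other side stands C3, a carbon that also holds a doubly bonded oxygen and a hydroxyl group. In the reactant C3 has three oxygen neighbours and no carbon neighbour. At the saddle point the reacting atoms C2, C9, O6 and C3 form a ring of four atoms. Two bonds of this ring are neither made nor broken. C2-C9 drops to a single bond, and C9-O6 rises to a double bond.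

How long are the breaking and the forming bond at that saddle point? The optimised geometry has lengths of 1.63 Å for C3-O6 and 2.07 Å for C2-C3 at the saddle point of step 1. How much bonding do these distances hold? On the terms: charges are IAO charges and bond orders are Wiberg bond orders in the IAO basis, at B3LYP-D3(BJ)/def2-SVP on the data set's geometries. By that count the ring has a C3-O6 bond order of 0.60 at the saddle point of step 1 and a C2-C3 bond order of 0.35. Its other two sides come with a C2-C9 bond order of 1.26 and a C9-O6 bond order of 1.31.

The product of this step is `CC(O)(C(=O)O)C(=O)CO`, with labels `C[C:2]([OH:8])([C:3](=O)O)[C:9](CO)=[O:6]`. In it C2 has four single bonds: to the methyl group, to its hydroxyl oxygen, to C9 and to C3. C3 has exchanged an oxygen neighbour for a carbon neighbour and is now the carbon of a carboxylic acid group. C9 keeps its hydroxymethyl group and holds O6 as a carbonyl oxygen, a ketone next to the carbon that bears the acid group. No ring is drawn on either side of the step; the ring of four exists at the saddle point alone. The methyl group, the hydroxymethyl group and the hydroxyl groups appear unchanged on both sides.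

One atom, one label, from the first structure to the last: that is our bookkeeping. Among like atoms of a molecule the calculations do not say which one carries a label on.

In step 2 C3-C9 and O6-H8 form and C2-C3 and O8-H8 break. The reactant of the second step is the hydroxy ketone just described. The hydroxyl group on C2 consists of O8 and H8, and the carbonyl oxygen on the neighbouring C9 is O6. H8 is bonded to O8 in the reactant and to O6 in the product. C3 is bonded to C2 in the reactant and to C9 in the product. At the saddle point the reacting atoms C3, C9, O6, H8, O8 and C2 form a ring of six atoms. C2-O8 rises to a double bond, and C9-O6 drops to a single bond.

Four distances describe the made and broken bonds. What are they? The geometry has lengths of 1.93 Å for C3-C9 and 1.64 Å for O6-H8 and 2.20 Å for C2-C3 and 1.04 Å for O8-H8 at the saddle point of step 2. Which bond orders belong to the two carbon-carbon contacts of C3? The calculation finds a C3-C9 bond order of 0.41 and a C2-C3 bond order of 0.23. The two bonds to H8 come with an O6-H8 bond order of 0.19 and an O8-H8 bond order of 0.66. The two carbon-oxygen bonds of the ring have a C2-O8 bond order of 1.34 and a C9-O6 bond order of 1.39.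

The product is `CC(=O)C(O)(CO)C(=O)O`, with labels `C[C:2](=[O:8])[C:9](CO)([OH:6])[C:3](=O)O`. Here C9 has four single bonds: to its hydroxymethyl group, to the hydroxyl oxygen O6, to C3 of the acid group and to C2. C2 holds its methyl group and O8 as a carbonyl oxygen. The ketone and the tertiary alcohol of the reactant have changed places between C2 and C9, and the acid group stands on the alcohol carbon on each side of the step.

From the first structure to the last, by the labels: C3-C9 and O6-H8 are there at the end and were not at the start; C3-O6 and O8-H8 were there at the start and are not at the end; C2-C3 forms and breaks again on the way.

Now the energies, with their conventions stated beforehand.

All energies here are electronic energies, without zero-point or thermal corrections, at B3LYP-D3/TZVP in the gas phase; a barrier counts from the molecule before its step, optimised on its own. The RGD1 data set reports no path followed from any of these saddle points at a DFT level: it tied each to its reaction by a trained classifier; the energies, at B3LYP-D3/TZVP, are the set's; the bond orders and charges, at B3LYP-D3(BJ)/def2-SVP on its geometries, are ours. The data set lists step 1 in the opposite direction: there the side told here as the reactant is listed as the product, and the barrier told here is counted from the data set's own energies of the saddle point and of that side.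

No number here says that a molecule would take this road. Each step stands in the data set as an entry of its own, and we have laid them end to end: one entry's product is the next entry's reactant, and its energies in the two entries agree within 0.05 kcal/mol. Step by step, in kcal/mol from the starting molecule, a minus sign for below: barrier 60.7, saddle point 60.7, product -8.8; barrier 40.9, saddle point 32.1, product -12.1.

On the top of the profile: the saddle point of step 1, 60.7 kcal/mol above the starting molecule, is the highest point of this chain. For the second step: the saddle point of step 2 lies 32.1 kcal/mol above the starting molecule: the product of step 1 lies 8.8 kcal/mol below the starting molecule, and step 2's barrier of 40.9 kcal/mol comes on top of that. On the barriers: the largest barrier, 60.7 kcal/mol, is step 1's, and no rise to a later saddle point is larger: judged by electronic energy, step 1 is the slowest step of this chain. For the last structure: the end of this chain lies 12.1 kcal/mol below the starting molecule.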